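Before any number, read the drawing: `c1(OC)ccc(OC)cc1/[CH:9]=[CH:6]/C(c1ccc2c(c1O)c(cc(o2)=O)C)=O.[cH:2]1o[cH:7][cH:3][cH:4]1>>c1cc(c(c2c(cc(=O)oc12)C)O)C(=O)[C@@H:6]1[C@H:9]([C@@H:2]2O[C@H:7]1[CH:3]=[CH:4]2)c1c(OC)ccc(OC)c1`. C9 carries a dimethoxyphenyl ring and one hydrogen. C6 carries one hydrogen and a ketone carbonyl, whose other side is a fused ring system; a hydroxy group stands on the ring carbon next to that attachment. In the furan, C2 and C7 are the two carbons bonded to the ring oxygen, each with one hydrogen, and C4 and C3 lie between them.

Two bonds form, C9-C2 and C6-C7. In the product the oxygen bridges C2 and C7, C9-C6 has dropped to a single bond, and C4-C3 has risen to a double bond. Read left to right, the step is a Diels-Alder reaction. The origin of coordinates and energies is the neural network potential OrbMol v2. The potential approximates ωB97M-V with def2-TZVPD. A small network taught on related steps at the potential's target DFT level corrected geometries and energies alike.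

The groups on C9 and C6 differ, and that raises a question a sceptic has to ask. Are the two new bonds equally long at the saddle point, or is one shorter? C9-C2 in the transition state, 1.97 Å, is shorter than C6-C7, 2.28 Å.

A distance is one measure. What do the bonds themselves show? GFN2-xTB supplied charges and Wiberg bond orders. The saddle point has a C9-C2 bond order of 0.44 in the transition state and a C6-C7 bond order of 0.26.

And the bonds of the alkene and the furan? The alkene shows a C9-C6 bond order of 1.35. The furan ring shows a C2-C4 bond order of 1.26, a C4-C3 bond order of 1.55 and a C3-C7 bond order of 1.33.

Has charge moved between the partners at the transition state, and in which direction? The furan has given up electron density at the transition state, and the substrate has taken up electron density at the transition state.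

Only the energy remains to be known, and its basis comes with it. Barriers are counted from the partners' complex, as gas-phase electronic energy. How high is the climb? The calculation finds a barrier that comes to 25.6 kcal/mol. And how does the product side compare with the reactant side? The balance of the step is an energy change of -1.0 kcal/mol between the path's two minima. The barrier is counted from one arrangement and conformer of the partners, and a lower one is not ruled out. The carbonyl group on the alkene lies away from the diene (exo), and the other approach is not told here.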